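Given `O=C1CC[N+:5](=[CH2:4])[N-:6]1` and `COB(OC)[C:2]#[CH:1]`, which carbon of the triple bond ends up on nitrogen?

The ring partner is a five-membered ring with a carbonyl group and two neighbouring nitrogens. In it, N5 carries the formal positive charge and a double bond to the methylene carbon C4, and N6 carries the formal negative charge. The other molecule is a terminal alkyne: C2 bears the boron with its two methoxy groups, and C1 bears a hydrogen. C4 and N6 each need a partner from the triple bond, and two pairings are open.

Which bonds does each pairing make? On the substituted carbon at carbon path, `O=C1CC[N+:5](=[CH2:4])[N-:6]1.COB(OC)[C:2]#[CH:1]>>COB(OC)[C:2]1=[CH:1][N:6]2C(=O)CC[N:5]2[CH2:4]1`, C4-C2 forms and N6-C1 forms. The boron-bearing carbon then sits on the methylene carbon. On the substituted carbon at nitrogen path, `O=C1CC[N+:5](=[CH2:4])[N-:6]1.COB(OC)[C:2]#[CH:1]>>COB(OC)[C:2]1=[CH:1][CH2:4][N:5]2CCC(=O)[N:6]21`, C4-C1 forms and N6-C2 forms, and the boron-bearing carbon lands on N6. On both, C4-N5 drops to a single bond, and the triple bond C1-C2 is drawn as a double bond in each product. The bond between N5 and N6 is drawn in both products. That settles the fork. What stays open: how far has each path come at its transition state, how high is each barrier, and in what do the two transition states differ?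

How far has the substituted carbon at carbon path come? Progress is put here in bond orders: the bond orders are of Wiberg's kind, in the IAO basis, at B3LYP-D3(BJ)/def2-SVP. The optimised geometry has 2.27 Å for C4-C2 and 2.06 Å for N6-C1 at the transition state of the substituted carbon at carbon path. The two forming bonds have made 31% of their change in bond order on average.

And the substituted carbon at nitrogen path? The calculation places the atoms at 2.03 Å for C4-C1 and 2.56 Å for N6-C2 at the transition state of the substituted carbon at nitrogen path. The two forming bonds have made 29% of their change in bond order on average.

How high are the two barriers from the shared start? The level is ωB97M-V/def2-TZVP//B3LYP-D3(BJ)/def2-SVP in the gas phase and the energies are given in electronic energy, unless something else is named; a barrier is counted from the separated molecules. From the substituted carbon at nitrogen path to the substituted carbon at carbon path the barrier in electronic energy above the separated molecules at ωB97M-V/def2-TZVP//B3LYP-D3(BJ)/def2-SVP in the gas phase goes up by 2.1 kcal/mol, from 4.4 kcal/mol to 6.5 kcal/mol. The verdict on the fork: the substituted carbon at nitrogen path is favoured over the substituted carbon at carbon path, of the paths computed.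

Now the two products. The reaction energy in electronic energy between the separate, relaxed molecules of the two sides at ωB97M-V/def2-TZVP//B3LYP-D3(BJ)/def2-SVP in the gas phase on the substituted carbon at nitrogen path, -55.7 kcal/mol, and that on the substituted carbon at carbon path, -56.3 kcal/mol, are about the same.

What sets the transition states apart? One question is how evenly the two new bonds advance on each path. The synchronicity at the transition state of the substituted carbon at nitrogen path, 0.57, is smaller than that at the transition state of the substituted carbon at carbon path, 0.97.

Which of the two new bonds has come further? At the transition state of the substituted carbon at carbon path, N6-C1 and C4-C2 are about equally far along. In the other pairing, at the transition state of the substituted carbon at nitrogen path, N6-C2 is less advanced than C4-C1.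

Where on the way from the separated molecules to the products do the two transition states stand? In the calculation, the transition state is early in both paths.

A second pair of barriers stands beside these: the barrier in electronic energy above the separated molecules at B3LYP-D3(BJ)/def2-SVP in the gas phase on the substituted carbon at nitrogen path, -2.1 kcal/mol, is lower than that on the substituted carbon at carbon path, 2.8 kcal/mol.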